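The bonds to be made and broken can be read off the reaction `COC(=O)C[C:9]#[N+:7][S-:5].c1coc([C:3]#[CH:8])c1>>COC(=O)C[c:9]1[n:7][s:5][cH:8][c:3]1-c1ccco1`. C9-C3 and S5-C8 form. C9-N7 and C3-C8, each drawn as a triple bond in its reactant, stand inside a ring in the product.

In `COC(=O)C[C:9]#[N+:7][S-:5]` the atoms C9, N7 and S5 make a chain. N7 bears the formal positive charge and S5 the formal negative charge, and C9 carries a methylene group joined to the ester group. In `[CH:8]#[C:3]c1ccco1` the atom C3 carries the oxygen-containing ring and C8 is the terminal carbon with its one hydrogen. The labels fix the pairing: C9 goes to the ring-bearing C3, and S5 goes to C8. N7 keeps its two neighbours, C9 and S5, and the new ring runs from C9 through N7, S5, C8 and C3 back to C9. The ester side chain stays on C9 and the oxygen-containing ring stays on C3.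

The product is drawn with a new five-membered ring of one nitrogen, one sulfur and three carbons. The step drawn here, read from left to right, is a 1,3-dipolar cycloaddition of a nitrile sulfide to an alkyne.

Now follow the path from the reactant end. The atoms to watch are C9 and C3 on one side of the new ring, and S5 and C8 on the other. The level is B3LYP-D3(BJ)/def2-SVP in the gas phase and the energies are given in electronic energy, unless something else is named; a barrier is counted from the complex of the two partners. Bond orders are Wiberg bond orders in the IAO basis. In the calculation, at 3% of the stretch of the path in which the bonds change the electronic energy at B3LYP-D3(BJ)/def2-SVP in the gas phase is 10.3 kcal/mol above the complex of the two partners, with C9-C3 at 2.75 Å (bond order 0.05), S5-C8 at 2.82 Å (0.10).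

Where does the transition state lie? The transition state lies at 26% of the stretch of the path in which the bonds change. Judged by how far the bond changes have come, the transition state is early.

How high is the transition state? The climb comes out as a barrier in electronic energy above the complex of the two partners at B3LYP-D3(BJ)/def2-SVP in the gas phase that comes to 14.3 kcal/mol, beside a barrier in electronic energy above the complex of the two partners at ωB97M-V/def2-TZVP//B3LYP-D3(BJ)/def2-SVP in the gas phase that comes to 16.5 kcal/mol.

Do C9-C3 and S5-C8 change together or one after the other? C9-C3 reaches half of its change at 51% of the stretch of the path in which the bonds change, and S5-C8 reaches half of its change at 49% of that stretch. Along the path the bonds change in one stage.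

The same two pairs, C9 with C3 and S5 with C8, are the ones to read on the far side of the transition state. There, at 76% of the stretch of the path in which the bonds change the electronic energy at B3LYP-D3(BJ)/def2-SVP in the gas phase is 32.8 kcal/mol below the complex of the two partners, with C9-C3 at 1.68 Å (bond order 0.96), S5-C8 at 2.13 Å (0.94). The point at 76% of that stretch is not the path's end: its energy stands 40.7 kcal/mol above the minimum at the product end of the path. The calculation gives the step a reaction energy of -73.5 kcal/mol in electronic energy between the minima at the two ends of the path at B3LYP-D3(BJ)/def2-SVP in the gas phase. With the geometries unchanged, a better level, ωB97M-V/def2-TZVP, gives this step a reaction energy of -81.6 kcal/mol.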